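`CS/[CH:7]=[CH:9]/[CH:2]=[CH2:3].CC(=O)OC[CH:5]=[O:6]`

How much does the barrier of this ring closure change when the group on C5 of the aldehyde is acetoxymethyl in one case and cyclobutyl in the other?

Start with the drawing, here for the acetoxymethyl member: `CS/[CH:7]=[CH:9]/[CH:2]=[CH2:3].CC(=O)OC[CH:5]=[O:6]>>CS[C@H:7]1[CH:9]=[CH:2][CH2:3][O:6][C@@H:5]1COC(C)=O`. The diene `[CH2:3]=[CH:2]/[CH:9]=[CH:7]/SC` carries a methylthio group on C7, and its other end, C3, is a bare methylene. The aldehyde `CC(=O)OC[CH:5]=[O:6]` brings C5 and O6, with the acetoxymethyl group sitting directly on C5. In the other member the aldehyde is `[O:6]=[CH:5]C1CCC1`, with the cyclobutyl ring on that same carbon. The change therefore sits on an atom that gains a bond. Two bonds form, C7-C5 and C3-O6, so a ring of six atoms closes. Along the way C5-O6, C7-C9 and C2-C3 drop to single bonds, and C9-C2 rises to a double bond.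

What might one predict before any calculation? The forecaster pictured an electron-rich diene seeking an electrophilic carbonyl. From the structures one would expect the barrier to turn mainly on how electrophilic C5 is. The forecaster reasoned that the ester oxygen would withdraw density through the methylene. It thought that this slim primary group would leave the forming bond at C5 room. The forecaster judged the cyclobutyl group a weak donor that would dull the carbonyl. It also expected the ring hydrogens of that branched group to press against the diene. The forecaster concluded that the acetoxymethyl member should have the lower barrier and expected a definite gap between the two.

Unless something else is named, an energy here is an electronic energy at ωB97M-V/def2-TZVP on geometries from B3LYP-D3(BJ)/def2-SVP in the gas phase and a barrier is counted from the separated molecules. The members are compared by their exo transition states, and the endo ones are left out. As to the ordering of the two members, the blind forecast that the acetoxymethyl member would have the lower barrier holds: the barrier in electronic energy above the separated molecules at ωB97M-V/def2-TZVP//B3LYP-D3(BJ)/def2-SVP in the gas phase for the acetoxymethyl member, 25.5 kcal/mol, is lower than that for the cyclobutyl member, 27.1 kcal/mol. The blind forecast of 2.0 kcal/mol for the gap by which the acetoxymethyl member would lie below the other, both barriers taken in electronic energy above the separated molecules at ωB97M-V/def2-TZVP//B3LYP-D3(BJ)/def2-SVP in the gas phase, came out 0.4 kcal/mol too large, which counts as a hit. Put as a plain difference, the barrier in electronic energy above the separated molecules at ωB97M-V/def2-TZVP//B3LYP-D3(BJ)/def2-SVP in the gas phase of the cyclobutyl member lies 1.6 kcal/mol above that of the acetoxymethyl member.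

Now look inside each transition state. By bond order is meant the Wiberg bond order in the IAO basis, by charge the IAO charge, at B3LYP-D3(BJ)/def2-SVP. The varied group stands on C5. The bonds to ask about are C7-C5, at that very atom, and then C3-O6. C7-C5 and C3-O6 are about equally far along at the transition state of the cyclobutyl member. The transition state is central in both members. Several other measures can be set side by side: the two members are about the same in the mean share of their change in bond order that the two forming bonds have made, the charge on C7, the charge on C3, the charge on O6 and the synchronicity, all at the transition state. The atom C5 itself carries a charge of 0.13 e on C5 at the transition state of the acetoxymethyl member, beside a charge of 0.15 e on C5 at the transition state of the cyclobutyl member.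

The step ends in the ring products `CS[C@H]1C=CCO[C@@H]1COC(C)=O` and `CS[C@H]1C=CCO[C@@H]1C1CCC1`. At that end of the path, the reaction energy in electronic energy between the separate, relaxed molecules of the two sides at ωB97M-V/def2-TZVP//B3LYP-D3(BJ)/def2-SVP in the gas phase for the acetoxymethyl member, -27.5 kcal/mol, and that for the cyclobutyl member, -26.8 kcal/mol, are about the same.

One comparison remains, taken on the method that supplied the geometries: the barrier in electronic energy above the separated molecules at B3LYP-D3(BJ)/def2-SVP in the gas phase for the acetoxymethyl member, 17.9 kcal/mol, is lower than that for the cyclobutyl member, 21.3 kcal/mol.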